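A cyano group on one molecule and a fluorine on the other are the substituents to find in `N#C[C:8]#[N+:3][O-:5].O=C1C=C(F)C(=O)[CH:7]=[CH:9]1>>N#C[C:8]1=[N:3][O:5][C@@H:7]2C(=O)C(F)=CC(=O)[C@H:9]12`. The step drawn here, read from left to right, is a 1,3-dipolar cycloaddition of a nitrile oxide to an alkene.

The smaller molecule is a short chain: a cyano group on C8, C8 triple-bonded to N3, and N3 bonded to O5. As drawn, N3 carries a formal plus charge and O5 a formal minus charge. The cyano group is the one substituent on C8, and its own triple bond stands unchanged on both sides of the step.

The other molecule is a fluorinated benzoquinone: a six-membered ring with two carbonyl groups, and two ring carbons between them on each side. Each of those two pairs of carbons is joined by a ring double bond. One pair carries the fluorine on one carbon and a hydrogen on the other. The other pair is C7 and C9, with one hydrogen on each. C7 is bonded to the carbonyl carbon next to the fluorine-bearing carbon. C9 is bonded to the other carbonyl carbon.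

Two bonds form, C8-C9 and O5-C7. C8-N3 drops to a double bond, and C9-C7 drops to a single bond. No atom is lost, and both carbonyl groups and the fluorine-bearing double bond stand unchanged. New in the product is a five-membered ring of C8, N3, O5, C7 and C9, fused to the six-membered ring through C7 and C9. Both of these ring-fusion carbons keep their hydrogen and are drawn as stereocentres, and neither N3 nor O5 is drawn with a formal charge.

In this class two molecules meet at the saddle point; level, geometries and harmonic frequencies: B3LYP-D3(BJ)/def2-SVP; ideal gases, 298.15 K, 1 atm each; barriers count from the separated molecules. Added here are the changes in zero-point energy and thermal enthalpy and the entropy term, which is minus the temperature times the change in entropy. The barrier goes from 9.4 kcal/mol in electronic energy to 20.5 kcal/mol in free energy: by +11.1 kcal/mol. The entropy term alone comes to +11.5 kcal/mol: at the saddle point two molecules move as one unit, and free motion has turned into vibration. Four in five of 1,460 counted reactions of the class show a correction from +11.6 kcal/mol to +14.5 kcal/mol, median +13.2 kcal/mol; here it lies under that range. For a further reaction of the class: its electronic barrier plus 13.2 kcal/mol, margin 1.6 kcal/mol: enough in at least four of five counted reactions. Here: 9.4 kcal/mol plus 13.2 kcal/mol makes 22.6 kcal/mol, against 20.5 kcal/mol computed: 2.1 kcal/mol apart, outside the margin.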